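`CC(=O)OC[C:4](C)(C)[C:7](=[O:6])[N-:9][Br:8]`

By the time C4 has started over to N9, how much of the N9-Br8 bond is already gone?

The step as drawn: `CC(=O)OC[C:4](C)(C)[C:7](=[O:6])[N-:9][Br:8]>>CC(=O)OC[C:4](C)(C)[N:9]=[C:7]=[O:6].[Br-:8]`.

As drawn, from left to right, this step is a Hofmann rearrangement of an N-haloamide anion to an isocyanate and a halide ion.

Reading the structures: the formal negative charge sits on N9, which also holds Br8 and is joined to the carbonyl carbon C7. C7 carries O6 as a double bond. C4 bears two methyl groups and a methylene attached to the oxygen of the ester group, and it is joined to C7.

Bookkeeping on the drawing: C4-N9 forms, C4-C7 breaks and N9-Br8 breaks, while C7-N9 rises to a double bond. So a carbon has to change partners and a bromide has to leave. What needs settling: does bromide depart on its own, leaving an intermediate for C4 to move in, or is this a single passage? Which bond has come how far at the saddle point? And which atom takes up the electrons?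

Note on conventions: the bond orders are of Wiberg's kind, in the IAO basis and the charges are IAO charges, at B3LYP-D3(BJ)/ma-def2-SVP (with p functions on hydrogen).

On the first question, the path has a single stage. Its transition state has a single imaginary frequency of 443i cm-1. Which bonds carry that motion? Here of the stretching of the three forming and breaking bonds in the imaginary mode, C4-C7 makes up 46%, and of the stretching of the three forming and breaking bonds in the imaginary mode, N9-Br8 makes up 39%.

The optimised saddle point has 2.21 Å for C4-N9 and 1.85 Å for C4-C7 and 2.53 Å for N9-Br8 at the transition state. For comparison, the reactant has C4-C7 measuring 1.57 Å at the reactant end of the path and N9-Br8 measuring 1.96 Å.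

Now the opening question, in bond orders. N9-Br8 has covered 64% of the way to its product bond order at the transition state. Next to that, C4-C7 has covered 45% of the way to its product bond order, and C4-N9 has covered 22% of the way to its product bond order. Along the path C4-N9 lags behind N9-Br8. Around C7, the saddle point has C7-N9 with a bond order of 1.80 at the transition state and C7-O6 with a bond order of 1.59.

Where does this point lie between the two ends? On average the three forming and breaking bonds stand at 44% of their change in bond order, and the transition state is central.

Who takes the electrons? The reactant has Br8 with a charge of -0.11 e at the reactant end of the path, and the transition state has Br8 with a charge of -0.68 e at the transition state. For the nitrogen, the reactant has N9 with a charge of -0.58 e at the reactant end of the path, and the transition state has N9 with a charge of -0.37 e at the transition state.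

How high is the pass? Here the level is ωB97M-V/def2-TZVP//B3LYP-D3(BJ)/ma-def2-SVP (with p functions on hydrogen) in a conductor-like polarizable continuum model of water, energies are told in electronic energy and a barrier is measured from the minimum at the reactant end of the path, save where something else is named; the geometries were optimised in that medium too. The calculation arrives at a barrier of 20.5 kcal/mol above the minimum at the reactant end of the path, in electronic energy at ωB97M-V/def2-TZVP//B3LYP-D3(BJ)/ma-def2-SVP (with p functions on hydrogen) in a conductor-like polarizable continuum model of water.

And where does the step end? Isocyanate plus bromide come out with a -45.8 kcal/mol reaction energy between the minima at the two ends of the path, in electronic energy at ωB97M-V/def2-TZVP//B3LYP-D3(BJ)/ma-def2-SVP (with p functions on hydrogen) in a conductor-like polarizable continuum model of water.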